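A: In `C[C@H:3]1[C:6](=O)[CH:7]=[C:5]1c1ccco1>>C/[CH:3]=[C:5](/c1ccco1)[CH:7]=[C:6]=O` the one bond to break is C6-C3, and no new bond joins atoms that were apart. The drawn structures also demand three changes of bond type. C5-C3 rises to a double bond, C7-C5 drops to a single bond, and C6-C7 rises to a double bond.

B: What sits on those atoms?

A: C3 carries a methyl group and a hydrogen, C5 carries the furan ring, and C6 is the carbonyl carbon. The ring of the reactant has four atoms.

B: Then what do we call the step?

A: The step drawn here, read from left to right, is an electrocyclic ring opening of a cyclobutenone to a vinylketene.

B: How far has C6-C3 stretched at the saddle point?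

A: The optimised structures have C6-C3 at 1.57 Å at the reactant end of the path and C6-C3 at 2.12 Å at the transition state.

B: And how much of that bond survives there?

A: For the bonds, by bond order is meant the Wiberg bond order in the IAO basis, by charge the IAO charge, at B3LYP-D3(BJ)/def2-SVP. The breaking bond shows a bond order of 0.41 for C6-C3 at the transition state, and C6-C3 has made 58% of its change in bond order.

B: Do the other three bonds keep pace with it?

A: The same structure has a bond order of 1.37 for C6-C7, a bond order of 1.28 for C5-C3 and a bond order of 1.30 for C7-C5.

B: Does charge move between the two carbons as they part?

A: On C6 the calculation finds a charge of 0.37 e on C6 at the reactant end of the path beside a charge of 0.39 e on C6 at the transition state. On C3 the pair is a charge of -0.14 e on C3 at the reactant end of the path and a charge of -0.20 e on C3 at the transition state.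

B: Where does the saddle point lie along the path, and what shape has the path?

A: The saddle point is central, and the path has a single stage.

B: Now the energies. How high is the climb?

A: For the energies, the setting, unless another is named: free energy (low modes after Grimme, 1 atm), ωB97M-V/def2-TZVP//B3LYP-D3(BJ)/def2-SVP, the gas phase, with a barrier measured from the reactant at its lowest located minimum. The step has a 30.6 kcal/mol barrier in free energy (low modes after Grimme, 1 atm) above the reactant at its lowest located minimum at ωB97M-V/def2-TZVP//B3LYP-D3(BJ)/def2-SVP in the gas phase.

B: And where does it end?

A: The vinylketene stands at a reaction energy of 0.2 kcal/mol in free energy (low modes after Grimme, 1 atm) between the reactant and the product, each at its lowest located minimum at ωB97M-V/def2-TZVP//B3LYP-D3(BJ)/def2-SVP in the gas phase.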